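`N#CC[C:8]1([F:3])[N:2]=[N:4]1>>N#CC[C:8][F:3].[N:2]#[N:4]`

`c1ccc(OC[C:8]2([F:3])[N:2]=[N:4]2)cc1>>c1ccc(OC[C:8][F:3])cc1.[N:2]#[N:4]`

Taken from left to right as drawn, each of the two reactions is a loss of dinitrogen from a diazirine to a carbene.

One group tells the two structures apart: the cyano member has a cyano group where the phenoxy member has a phenoxy group. On the left-hand side of each reaction stands a single molecule, a three-membered ring of C8, N2 and N4, in which N2 and N4 are joined by a double bond. C8 is the ring carbon; it bears F3 and a methylene carbon, and that methylene carbon bears the changed group. On the right-hand side stand two molecules. One is dinitrogen, made of N2 and N4, and the other is the carbene, in which C8 has two neighbours, F3 and the methylene carbon. The same bonds change in both members. Two bonds break, C8-N2 and C8-N4, and the ring is gone with them. The N2-N4 double bond of the left-hand side is a triple bond on the right-hand side. In the cyano member the carbon of the cyano group is attached to the methylene carbon; in the phenoxy member the oxygen of the phenoxy group is. On both sides of each reaction the methylene carbon lies between the changed group and C8, and the group has no bond to C8, N2 or N4.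

Neither the kind of energy nor the medium changes: each number is an electronic reaction energy in the gas phase; a difference of 1.0 kcal/mol or less is too close to call; above that, the lower reaction energy is the more negative or less positive one; either member's reaction energy is a difference between the separate, relaxed molecules of the two sides: right-hand side less left-hand side; structures are not part of the comparison: reactants and products are those optimised at B3LYP-D3(BJ)/def2-SVP for both levels.

At B3LYP-D3(BJ)/def2-SVP the reaction energy of the cyano member is 12.1 kcal/mol and that of the phenoxy member 13.7 kcal/mol, so that the cyano member lies 1.6 kcal/mol lower.

For the reaction energy at ωB97M-V/def2-TZVP the calculation returns 5.9 kcal/mol for the cyano member and 6.7 kcal/mol for the phenoxy member: too close to call, the difference being 0.8 kcal/mol.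

The phenoxy member's reaction energy less the cyano member's equals the energy of an exchange on paper, in which the phenoxy member's reaction runs forwards and the cyano member's backwards.

From B3LYP-D3(BJ)/def2-SVP to ωB97M-V/def2-TZVP, -6.2 kcal/mol is the shift of the cyano member's reaction energy and -7.0 kcal/mol that of the phenoxy member's; with its sign, the difference is +1.6 kcal/mol before and +0.8 kcal/mol after the change, 0.8 kcal/mol apart.

For this class the count runs over 102 pairs, which draw on 78 reactions: this change of level shifts a reaction energy by 6.2 kcal/mol and the difference within a pair by 0.4 kcal/mol, median sizes; in eight pairs out of ten the difference changes by at most 0.9 kcal/mol; a lower member can be named at B3LYP-D3(BJ)/def2-SVP in 64 pairs: at ωB97M-V/def2-TZVP the same member is lower in 55, the other in none, and the call is too close in 9; the pairs counted for the class include this pair.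

If a further pair from the class is to be judged, the difference at B3LYP-D3(BJ)/def2-SVP is kept as the estimate at ωB97M-V/def2-TZVP, with 0.9 kcal/mol either way covering eight cases out of ten; the lower member stays the lower in 55 of 64 pairs that can be ranked; for a single reaction energy the median shift is 6.2 kcal/mol: at least twice a difference's 0.4 kcal/mol; whether either level is right in itself, these counts do not say.

The rule, applied to this pair, misses by 0.8 kcal/mol, within the 0.9 kcal/mol allowed; at B3LYP-D3(BJ)/def2-SVP the lower reaction energy belongs to the cyano member; at ωB97M-V/def2-TZVP the call is too close.

How often such an estimate holds was counted on some computed cases of the class; for further cases it may hold less often.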